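`CC[C:6](C)=[N+:4]=[N-:5].FC(F)(F)[C:7]#[CH:3]`

Let us begin with the bonds, taken straight from the board. C6-C7 forms and N5-C3 forms; those are the two new bonds. C6 is the carbon of `CC[C:6](C)=[N+:4]=[N-:5]` that carries the ethyl and the methyl group, and N5 is the terminal nitrogen of the same molecule. C7 and C3 are the two alkyne carbons of `FC(F)(F)[C:7]#[CH:3]`: C7 bears the trifluoromethyl group, C3 bears the hydrogen. As drawn, C6-N4 drops to a single bond, and the triple bond C7-C3 is drawn as a double bond in the product. We land on `CC[C@@:6]1(C)[N:4]=[N:5][CH:3]=[C:7]1C(F)(F)F`, where C6 has four different neighbours and is a stereocentre.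

At the saddle point the reacting atoms C6, N4, N5, C3 and C7 form a ring of five atoms. All geometries we discuss were optimised at B3LYP-D3(BJ)/def2-SVP, and each further level we mention is a single point on them.

What do we want to know? How high is the barrier at the level that found the geometries? What does each further level say for this same saddle point? And by how much does each one differ from the geometry's own level?

Our convention for the board: energies are given in electronic energy at B3LYP-D3(BJ)/def2-SVP in the gas phase, unless something else is named, and a barrier is counted from the separated molecules.

For the geometry's own level we write down a 2.2 kcal/mol barrier in electronic energy above the separated molecules at B3LYP-D3(BJ)/def2-SVP in the gas phase. We keep the name of the functional and swap the basis set, and the calculation gives a 1.1 kcal/mol barrier in electronic energy above the separated molecules at B3LYP-D3(BJ)/6-31G(d)//B3LYP-D3(BJ)/def2-SVP in the gas phase. Next on our list we find a 4.8 kcal/mol barrier in electronic energy above the separated molecules at M06-2X/6-311+G(d,p)//B3LYP-D3(BJ)/def2-SVP in the gas phase. After that comes a 5.0 kcal/mol barrier in electronic energy above the separated molecules at PBE0-D3(BJ)/def2-TZVP//B3LYP-D3(BJ)/def2-SVP in the gas phase. Then we have a 6.3 kcal/mol barrier in electronic energy above the separated molecules at ωB97M-V/def2-TZVP//B3LYP-D3(BJ)/def2-SVP in the gas phase. The final entry in this column is a 5.1 kcal/mol barrier in electronic energy above the separated molecules at ωB97X-D/def2-SVP//B3LYP-D3(BJ)/def2-SVP in the gas phase.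

Now the other side of the step, in the same order of levels. The computed result is a reaction energy of -64.2 kcal/mol in electronic energy between the separate, relaxed molecules of the two sides at B3LYP-D3(BJ)/def2-SVP in the gas phase. Beside it stands a reaction energy of -67.5 kcal/mol in electronic energy between the separate, relaxed molecules of the two sides at B3LYP-D3(BJ)/6-31G(d)//B3LYP-D3(BJ)/def2-SVP in the gas phase. We continue with a reaction energy of -65.2 kcal/mol in electronic energy between the separate, relaxed molecules of the two sides at M06-2X/6-311+G(d,p)//B3LYP-D3(BJ)/def2-SVP in the gas phase, and then with a reaction energy of -67.3 kcal/mol in electronic energy between the separate, relaxed molecules of the two sides at PBE0-D3(BJ)/def2-TZVP//B3LYP-D3(BJ)/def2-SVP in the gas phase. The remaining two entries are a reaction energy of -66.4 kcal/mol in electronic energy between the separate, relaxed molecules of the two sides at ωB97M-V/def2-TZVP//B3LYP-D3(BJ)/def2-SVP in the gas phase and a reaction energy of -70.4 kcal/mol in electronic energy between the separate, relaxed molecules of the two sides at ωB97X-D/def2-SVP//B3LYP-D3(BJ)/def2-SVP in the gas phase.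

Back to the barrier, and to the differences, one level at a time. Set against B3LYP-D3(BJ)/def2-SVP, B3LYP-D3(BJ)/6-31G(d)//B3LYP-D3(BJ)/def2-SVP lowers the barrier, counted from the separated molecules, by 1.1 kcal/mol, both in electronic energy in the gas phase. Set against B3LYP-D3(BJ)/def2-SVP, M06-2X/6-311+G(d,p)//B3LYP-D3(BJ)/def2-SVP raises the barrier, counted from the separated molecules, by 2.6 kcal/mol, both in electronic energy in the gas phase. Set against B3LYP-D3(BJ)/def2-SVP, PBE0-D3(BJ)/def2-TZVP//B3LYP-D3(BJ)/def2-SVP raises the barrier, counted from the separated molecules, by 2.8 kcal/mol, both in electronic energy in the gas phase. Set against B3LYP-D3(BJ)/def2-SVP, ωB97M-V/def2-TZVP//B3LYP-D3(BJ)/def2-SVP raises the barrier, counted from the separated molecules, by 4.1 kcal/mol, both in electronic energy in the gas phase. Set against B3LYP-D3(BJ)/def2-SVP, ωB97X-D/def2-SVP//B3LYP-D3(BJ)/def2-SVP raises the barrier, counted from the separated molecules, by 3.0 kcal/mol, both in electronic energy in the gas phase.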